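`CC(C)(c1cccc(Cl)c1)[C:6]#[CH:1].C[S:4][OH:8]>>CC(C)(c1cccc(Cl)c1)/[CH:6]=[CH:1]/[S@:4](C)=[O:8]`

`CC(C)(c1ncco1)[C:6]#[CH:1].C[S:4][OH:8]>>CC(C)(c1ncco1)/[CH:6]=[CH:1]/[S@@:4](C)=[O:8]`

The two reactions shown share their class: either one, taken from left to right as drawn, is a syn addition of a sulfenic acid to an alkyne over five centres, giving the vinyl sulfoxide.

In the 3-chlorophenyl member and the oxazol-2-yl member alike, one molecule on the left-hand side is the same sulfenic acid: its sulfur S4 carries a methyl group and the oxygen O8, and O8 carries the hydrogen H8. The other molecule on the left is a terminal alkyne, with C1 as the end carbon and C6 as the inner carbon of the triple bond. The right-hand side of each member is a single molecule, the vinyl sulfoxide. Two new bonds stand there: C1-S4 forms, joining the sulfur to the end carbon, and C6-H8 forms, putting the hydrogen on the inner carbon. O8-H8 breaks. C6-C1, a triple bond on the left, is drawn as a double bond on the right, and the sulfur-oxygen bond, single on the left, is drawn double on the right.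

The one group changed is a ring. The 3-chlorophenyl group is a six-membered carbon ring with a chlorine in the meta position. The oxazol-2-yl group is a five-membered ring, attached through the carbon between its nitrogen and its oxygen. On both sides of each reaction, this group stands on a carbon that also bears two methyl groups, and that carbon is bonded to C6. The changed group therefore stands on no atom whose bonds change, but on a neighbour of one.

Neither kind of energy has structures of its own: structures and harmonic frequencies are those of B3LYP-D3(BJ)/def2-SVP; the level B3LYP-D3(BJ)/def2-SVP and the gas phase are common to the four reaction energies; both reaction energies are defined alike: the difference between the separate, relaxed molecules of the two sides, with the left-hand side subtracted; lower means further towards the negative; at 1.0 kcal/mol or less apart, two reaction energies are too close to call; each free energy is that of ideal gases at 1 atm and 298.15 K; where two molecules become one, the free motion of two is traded for vibration in one, and the entropy so lost puts the reaction energy in free energy above the electronic one.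

The 3-chlorophenyl member's reaction energy in electronic energy amounts to -26.5 kcal/mol, the oxazol-2-yl member's to -27.6 kcal/mol; the two differ by 1.1 kcal/mol, with the oxazol-2-yl member the lower.

In free energy the reaction energy of the 3-chlorophenyl member is -11.0 kcal/mol and that of the oxazol-2-yl member -13.0 kcal/mol; the two differ by 2.0 kcal/mol, with the oxazol-2-yl member the lower.

The difference, the oxazol-2-yl member's reaction energy less the 3-chlorophenyl member's, is itself a reaction energy: that of a formal exchange, the oxazol-2-yl member's reaction run forwards and the 3-chlorophenyl member's run backwards.

As the kind of energy changes, the 3-chlorophenyl member's reaction energy shifts by +15.5 kcal/mol, the oxazol-2-yl member's by +14.6 kcal/mol; with its sign, the difference is -1.1 kcal/mol before and -2.0 kcal/mol after the change, 0.9 kcal/mol apart.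

In this class, where 279 pairs of 200 reactions are counted, a reaction energy shifts by 14.5 kcal/mol in the median, a difference by 0.4 kcal/mol (sizes only); eight in ten differences change by 0.7 kcal/mol at most; a lower member can be named in electronic energy in 191 pairs: in free energy the same member is lower in 178, the other in none, and the call is too close in 13; this pair is one of the pairs counted for the class.

Given a further pair from this class, the difference in electronic energy is kept as the estimate in free energy, with 0.7 kcal/mol either way covering eight cases out of ten; in 178 of the 191 ranked pairs the lower member stays the same; single reaction energies are shifted at least twice as much, 14.5 kcal/mol against 0.4 kcal/mol in the median; agreement between the two settings is counted; the accuracy of the harmonic treatment is a separate matter.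

Held against that rule, this pair's difference changes by 0.9 kcal/mol, outside the rule's 0.7 kcal/mol; the oxazol-2-yl member stays the lower member, in electronic energy and in free energy.

How often such an estimate holds was counted on some computed cases of the class; for further cases it may hold less often.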